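Let us read the drawing before anything else. The reactant is `C=[C:6]([C:5](C)=O)/[C:2](C)=[C:9](\C)N`. C6 carries a terminal methylene group and the acetyl carbon C5. Next to it, C2 bears a methyl group and is double-bonded to C9. C9 holds a methyl group and the amino group. Nothing in this structure is a stereocentre.

Now the product, `C=[C:6]=[C:2](C)[C:9](C)(N)[C:5](C)=O`. The acetyl carbon has changed its partner: C5-C6 breaks and C5-C9 forms. C6-C2 rises to a double bond, and C2-C9 drops to a single bond. C6 therefore sits in the middle of an allene, and C9 has four different groups around it. The reacting atoms C5, C6, C2 and C9 make a ring of four atoms at the saddle point.

Where is the fork? The bond changes are the same in both channels. Channel 1 writes its product without a descriptor at C9; channel 2 writes `C=[C:6]=[C:2](C)[C@:9](C)(N)[C:5](C)=O`, with the configuration at C9 spelled out. That is all we can tell the two apart by on the board. There is in fact no fork: the two channels are one and the same reaction, which gives both enantiomers, and any gap between their numbers comes only from the shapes of the structures computed, not from the hand or stereo mark drawn.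

The forecaster reasoned that C9 should be the only stereogenic element in the product. It reasoned that the allene, with two hydrogens on its terminal carbon, would have no axis of chirality. The forecaster argued that the two saddle points should be either identical or mirror images of each other. Such a pair would have the same energy in the absence of any chiral influence, so the forecaster expected that the two barriers would coincide.

We look at the saddle points next, and we need a word on bookkeeping: bond orders are Wiberg bond orders in the IAO basis, at B3LYP-D3(BJ)/def2-SVP on the data set's geometries. For the two bonds to the acetyl carbon, C5-C9 at the transition state of channel 1, 1.79 Å, and C5-C6, 1.79 Å, are about the same, and C5-C9 is further along than C5-C6 at the transition state of channel 1. In the other picture, C5-C9 at the transition state of channel 2, 1.81 Å, and C5-C6, 1.80 Å, are about the same, and at the transition state of channel 2, C5-C9 is further along than C5-C6. Side by side, the two channels are about the same in the C5-C9 distance, the C5-C6 distance, the share of its change in bond order that C5-C9 has made and the share of its change in bond order that C5-C6 has made, all at the transition state. On the position of the saddle point, the transition state is central in both channels.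

Now we need energies, and the convention for them: barriers are counted from the reactant as the data set optimised it on its own; unless something else is named they are given in electronic energy, in the gas phase, at B3LYP-D3/TZVP. The energies are the RGD1 data set's own, at B3LYP-D3/TZVP; the set assigned each saddle point to its reaction with a trained classifier and reports no path followed from any of them at a DFT level; bond orders and charges are ours, at B3LYP-D3(BJ)/def2-SVP on the data set's geometries. For the two sides of the step the calculation gives this much: the reaction energy in electronic energy at B3LYP-D3/TZVP in the gas phase (between the molecules of the two sides, each as the data set optimised it on its own) on channel 1, 17.1 kcal/mol, and that on channel 2, 17.1 kcal/mol, are about the same.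

How high is each climb? On the two barriers: the blind forecast that the two barriers would come out about the same does not hold for the structures computed: the barrier in electronic energy at B3LYP-D3/TZVP in the gas phase (above the reactant as the data set optimised it on its own) on channel 1, 76.4 kcal/mol, is higher than that on channel 2, 75.2 kcal/mol. Exact mirror images do have the same energy; the structures computed here simply differ in shape. As the calculation has it, the barrier in electronic energy at B3LYP-D3/TZVP in the gas phase (above the reactant as the data set optimised it on its own) of channel 2 lies 1.2 kcal/mol below that of channel 1. On the size of that gap: the blind forecast of 0.0 kcal/mol for the gap between the two barriers in electronic energy at B3LYP-D3/TZVP in the gas phase (above the reactant as the data set optimised it on its own) came out 1.2 kcal/mol too small. Of the channels that the data set holds from this reactant, channel 2 has a lower computed barrier than channel 1, but this is no choice between products, since both are the same reaction.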